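`O=C1CC[N+:6](=[CH2:3])[N-:5]1.Fc1c(F)c(F)c([C:1]#[CH:2])c(F)c1F>>O=C1CC[N:6]2[CH2:3][C:1](c3c(F)c(F)c(F)c(F)c3F)=[CH:2][N:5]12`

`O=C1CC[N+:6](=[CH2:3])[N-:5]1.Clc1ccc([C:1]#[CH:2])cc1>>O=C1CC[N:6]2[CH2:3][C:1](c3ccc(Cl)cc3)=[CH:2][N:5]12`

Read from left to right, both reactions drawn here are of one class: each is a 1,3-dipolar cycloaddition of an azomethine imine to an alkyne.

Single change between the two drawings: the aryl group on C1, a pentafluorophenyl ring in the pentafluorophenyl member and a 4-chlorophenyl ring in the 4-chlorophenyl member. That group sits directly on C1, an atom that gains a bond. The pentafluorophenyl ring has fluorine on all five of its free ring carbons. The 4-chlorophenyl ring has one chlorine, on the carbon opposite the attachment point, and hydrogens on the other four.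

Everything else is shared. The azomethine imine is a five-membered ring: two adjacent nitrogens, two methylene carbons and a carbonyl carbon. The carbonyl carbon is bonded to N5, which carries the formal minus charge. N6 carries the formal plus charge and a double bond out of the ring to the methylene carbon C3. The other molecule is a terminal alkyne: C1 bears the aryl ring, C2 bears a hydrogen.

Two bonds form in both members: C3-C1 and N5-C2. Nothing drawn breaks. C3-N6 drops to a single bond, and C1-C2 drops to a double bond.

Each product is neutral and holds two fused five-membered rings that share the nitrogen-nitrogen bond. In the new ring, C3 is a methylene carbon, C1 keeps the aryl ring and C2 keeps its hydrogen.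

A gap is called only where it is larger than 1.0 kcal/mol; the two barriers have the same kind of zero: the separated molecules; the numbers compared are electronic energies at B3LYP-D3(BJ)/def2-SVP; no structure is optimised anew in the solvent model: the geometries are the gas-phase ones.

In the gas phase the calculation gives 3.2 kcal/mol for the pentafluorophenyl member and 6.8 kcal/mol for the 4-chlorophenyl member; the gap is 3.6 kcal/mol, and the lower barrier is the pentafluorophenyl member's.

The pentafluorophenyl member comes to a barrier of 6.3 kcal/mol in a conductor-like polarizable continuum model of toluene, the 4-chlorophenyl member to one of 9.6 kcal/mol; between the two lies a gap of 3.3 kcal/mol, the pentafluorophenyl member being the lower.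

The barriers move by +3.1 kcal/mol for the pentafluorophenyl member and by +2.8 kcal/mol for the 4-chlorophenyl member between the gas phase and the conductor-like model of toluene; the gap, the 4-chlorophenyl member's barrier less the pentafluorophenyl member's, goes from +3.6 kcal/mol to +3.3 kcal/mol: a move of 0.3 kcal/mol.

Over 150 counted pairs, made of 171 reactions of this class, a single barrier moves by a median of 1.8 kcal/mol, the gap of a pair by a median of 0.3 kcal/mol, signs left aside; eight of ten gaps stay within 0.7 kcal/mol; 104 of the pairs have a gap that is called in the gas phase: in the conductor-like model of toluene the order is kept in 92 of these, turned round in none and too close to call in 12; this pair is among those counted.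

For a further pair of this class, carry the gap over from the gas phase to the conductor-like model of toluene unchanged and allow 0.7 kcal/mol, which covers eight cases of ten; against a gap's 0.3 kcal/mol, a barrier's own median move is 1.8 kcal/mol: twice as much or more; these numbers leave aside how near the continuum model comes to the truth.

The gap of this pair moves by 0.3 kcal/mol, which lies within the 0.7 kcal/mol that covers eight cases of ten; the pentafluorophenyl member has the lower barrier in the gas phase and in the conductor-like model of toluene alike: the order holds.

How often such an estimate holds was counted on some computed cases of the class; for further cases it may hold less often.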